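Look at what sits on the reacting atoms here: `[CH:5]#[N+:7][NH-:8].CO[C@@H](C)[CH:9]=[O:6]>>CO[C@@H](C)[C@@H:9]1[NH:8][N:7]=[CH:5][O:6]1`. The step drawn here, read from left to right, is a 1,3-dipolar cycloaddition of a nitrile imine to a carbonyl group.

Take the nitrile imine, `[CH:5]#[N+:7][NH-:8]`. What does it carry? You find one hydrogen on C5, one hydrogen on N8, none on N7, and no other substituent anywhere. C5 is joined to N7 by a triple bond, and N7 is joined to N8 by a single bond. N7 carries a formal positive charge and N8 a formal negative charge, so the chain of three atoms ends in C5 on one side and N8 on the other.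

Now the other molecule, `CO[C@@H](C)[CH:9]=[O:6]`. Its reacting atoms are those of the aldehyde group: C9 is double-bonded to O6 and bears one hydrogen. Next to C9 stands a stereocentre, drawn with a defined configuration, and that carbon bears a methoxy group, a methyl group and a hydrogen.

Which bonds change? Two bonds form, each joining an end of the nitrile imine to an end of the carbonyl group. C5-O6 is one new bond. N8-C9 is the other new bond. C5-N7 drops to a double bond. O6-C9 drops to a single bond. At the saddle point, the reacting atoms C5, O6, C9, N8 and N7 form a ring of five atoms.

What is new in `CO[C@@H](C)[C@@H:9]1[NH:8][N:7]=[CH:5][O:6]1`? You now have a ring of five atoms, and neither formal charge remains. C5 bears O6 and its hydrogen, N8 keeps its hydrogen, N7 bears none, and C9 bears O6, N8, its hydrogen and the side chain, drawn as a second stereocentre.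

The geometries come from B3LYP-D3(BJ)/def2-SVP; the barriers, electronic energies in the gas phase, count from the separated molecules. 3.7 kcal/mol at B3LYP-D3(BJ)/def2-SVP, 6.3 kcal/mol at B3LYP-D3(BJ)/def2-TZVP: this step's barrier moves by +2.6 kcal/mol between the two. The 35 steps of its class computed alike show +2.9 kcal/mol in the median for that change, eight of ten between +2.4 kcal/mol and +4.7 kcal/mol: this step lies inside that span. What to allow for on a next step of this class computed alike: 1.8 kcal/mol around the barrier at B3LYP-D3(BJ)/def2-SVP with the class's median added, as in eight of ten or more of these steps. For this step too the sum came within the allowance: 6.6 kcal/mol, 0.3 kcal/mol from its barrier at B3LYP-D3(BJ)/def2-TZVP; taken as it is, the barrier at B3LYP-D3(BJ)/def2-SVP misses that at B3LYP-D3(BJ)/def2-TZVP by 2.6 kcal/mol; this step is itself among the 35 steps counted.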